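As drawn: `O=C[C:7]([CH:3]=[CH2:6])=[CH2:1].COC(=O)C[CH:9]=[O:2]>>COC(=O)C[C@H:9]1[CH2:6][CH:3]=[C:7](C=O)[CH2:1][O:2]1`. C7 carries the formyl group and stands between the methylene end C1 and the vinyl carbon C3, whose terminal carbon is C6. In the other molecule, C9 is an aldehyde carbon doubly bonded to O2, and next to C9 stands a methylene group that leads on to the methyl ester.

Two bonds form: C6-C9 joins the diene end to the aldehyde carbon, and C1-O2 joins the other diene end to the aldehyde oxygen. C9-O2 drops to a single bond, C6-C3 and C7-C1 drop to single bonds, and C3-C7 rises to a double bond. The product has a six-membered ring of O2, C9, C6, C3, C7 and C1, with the formyl group still on C7 and the ester side chain on C9. The step drawn here, read from left to right, is a hetero-Diels-Alder reaction of a diene with a heterodienophile. At the saddle point the reacting atoms form a ring of six atoms, and its shape is exo.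

The saddle point and the minima on both sides were optimised at B3LYP-D3(BJ)/def2-SVP in the gas phase; every other level here is a single point on those geometries. How high is the barrier at each level? How far does each number stand from the one at the geometry's own level? For these notes, unless the sentence names something else, read every energy as electronic energy at B3LYP-D3(BJ)/def2-SVP in the gas phase and every barrier as measured from the separated molecules.

The starting number is a 16.5 kcal/mol barrier in electronic energy above the separated molecules at B3LYP-D3(BJ)/def2-SVP in the gas phase. Keeping the basis set, the calculation has a 24.5 kcal/mol barrier in electronic energy above the separated molecules at B3LYP/def2-SVP//B3LYP-D3(BJ)/def2-SVP in the gas phase. Two other basis sets come next, with a 15.3 kcal/mol barrier in electronic energy above the separated molecules at B3LYP-D3(BJ)/6-31G(d)//B3LYP-D3(BJ)/def2-SVP in the gas phase and a 19.7 kcal/mol barrier in electronic energy above the separated molecules at B3LYP-D3(BJ)/def2-TZVP//B3LYP-D3(BJ)/def2-SVP in the gas phase. Two other functionals on a shared basis set close the series, with a 20.4 kcal/mol barrier in electronic energy above the separated molecules at M06-2X/6-311+G(d,p)//B3LYP-D3(BJ)/def2-SVP in the gas phase and a 22.2 kcal/mol barrier in electronic energy above the separated molecules at ωB97X-D/6-311+G(d,p)//B3LYP-D3(BJ)/def2-SVP in the gas phase.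

Now the product against the two reactants, in the same order. The step comes with a reaction energy of -33.2 kcal/mol in electronic energy between the separate, relaxed molecules of the two sides at B3LYP-D3(BJ)/def2-SVP in the gas phase. With the basis set kept, the computed value is a reaction energy of -27.4 kcal/mol in electronic energy between the separate, relaxed molecules of the two sides at B3LYP/def2-SVP//B3LYP-D3(BJ)/def2-SVP in the gas phase. The two other basis sets give a reaction energy of -33.2 kcal/mol in electronic energy between the separate, relaxed molecules of the two sides at B3LYP-D3(BJ)/6-31G(d)//B3LYP-D3(BJ)/def2-SVP in the gas phase and a reaction energy of -26.7 kcal/mol in electronic energy between the separate, relaxed molecules of the two sides at B3LYP-D3(BJ)/def2-TZVP//B3LYP-D3(BJ)/def2-SVP in the gas phase. The two other functionals give a reaction energy of -35.0 kcal/mol in electronic energy between the separate, relaxed molecules of the two sides at M06-2X/6-311+G(d,p)//B3LYP-D3(BJ)/def2-SVP in the gas phase and a reaction energy of -33.4 kcal/mol in electronic energy between the separate, relaxed molecules of the two sides at ωB97X-D/6-311+G(d,p)//B3LYP-D3(BJ)/def2-SVP in the gas phase.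

Back to the saddle point, for the distance of each barrier from the geometry's own level. For the level that keeps the basis set, with B3LYP-D3(BJ)/def2-SVP as the reference, B3LYP/def2-SVP//B3LYP-D3(BJ)/def2-SVP gives a barrier, counted from the separated molecules, that is 8.0 kcal/mol higher, in electronic energy in the gas phase. Turning to the basis sets, with B3LYP-D3(BJ)/def2-SVP as the reference, B3LYP-D3(BJ)/6-31G(d)//B3LYP-D3(BJ)/def2-SVP gives a barrier, counted from the separated molecules, that is 1.2 kcal/mol lower, in electronic energy in the gas phase. For the second basis set, with B3LYP-D3(BJ)/def2-SVP as the reference, B3LYP-D3(BJ)/def2-TZVP//B3LYP-D3(BJ)/def2-SVP gives a barrier, counted from the separated molecules, that is 3.2 kcal/mol higher, in electronic energy in the gas phase. Turning to the other functionals, with B3LYP-D3(BJ)/def2-SVP as the reference, M06-2X/6-311+G(d,p)//B3LYP-D3(BJ)/def2-SVP gives a barrier, counted from the separated molecules, that is 3.9 kcal/mol higher, in electronic energy in the gas phase. For the last level in the series, with B3LYP-D3(BJ)/def2-SVP as the reference, ωB97X-D/6-311+G(d,p)//B3LYP-D3(BJ)/def2-SVP gives a barrier, counted from the separated molecules, that is 5.7 kcal/mol higher, in electronic energy in the gas phase.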